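`Cl[C:5]#[N+:8][N-:4]c1ccccc1.Fc1c(F)c(F)c([C:2]#[CH:6])c(F)c1F>>Fc1c(F)c(F)c(-[c:2]2[n:4](-c3ccccc3)[n:8][c:5](Cl)[cH:6]2)c(F)c1F`

`Cl[C:5]#[N+:8][N-:4]c1ccccc1.COC(OC)[C:2]#[CH:6]>>COC(OC)[c:2]1[n:4](-c2ccccc2)[n:8][c:5](Cl)[cH:6]1`

The pair shown is made of two reactions of a single class: from left to right as drawn, a 1,3-dipolar cycloaddition of a nitrile imine to an alkyne each time.

The pentafluorophenyl member and the dimethoxymethyl member have one left-hand molecule in common, the nitrile imine `Cl[C:5]#[N+:8][N-:4]c1ccccc1`. Its chain runs from C5, which bears chlorine, through N8 to N4, which bears a phenyl ring; N8 carries a formal positive charge and N4 a formal negative charge. The other molecule on the left-hand side is a terminal alkyne in each case, with the triple bond C6-C2 and a hydrogen on C6: `Fc1c(F)c(F)c([C:2]#[CH:6])c(F)c1F` in the pentafluorophenyl member, `COC(OC)[C:2]#[CH:6]` in the dimethoxymethyl member. The right-hand side of each reaction is a single molecule, `Fc1c(F)c(F)c(-[c:2]2[n:4](-c3ccccc3)[n:8][c:5](Cl)[cH:6]2)c(F)c1F` and `COC(OC)[c:2]1[n:4](-c2ccccc2)[n:8][c:5](Cl)[cH:6]1` respectively, built on a five-membered ring of C2, N4, N8, C5 and C6 that has no formal charges. Two bonds form in both reactions: C5-C6 and N4-C2. C5-N8, a triple bond on the left-hand side, is a ring bond on the right-hand side, and C6-C2 is likewise. No pair of atoms bonded on the left-hand side is parted on the right-hand side. One group differs between the members: a pentafluorophenyl ring in the one, a carbon bearing two methoxy groups and a hydrogen in the other. On each side that group sits directly on C2, an atom whose bonds change; on the right-hand side C2 is the ring carbon bonded to N4 and C6.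

The same structures, optimised at B3LYP-D3(BJ)/def2-SVP, are used for both kinds of energy, and the harmonic frequencies come from that level; the reaction energies compared come from the single level B3LYP-D3(BJ)/def2-SVP, for the gas phase; either member's reaction energy is a difference between the separate, relaxed molecules of the two sides: right-hand side less left-hand side; lower means more negative or less positive, and a lower member is named only where the two differ by more than 1.0 kcal/mol; each free energy is that of ideal gases at 1 atm and 298.15 K; two molecules end as one in both reactions: translation and rotation are given up for vibration, a loss of entropy that the free energy counts and the electronic energy does not.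

In electronic energy, -112.4 kcal/mol is computed as the reaction energy of the pentafluorophenyl member, -115.6 kcal/mol as that of the dimethoxymethyl member: a difference of 3.2 kcal/mol, and the dimethoxymethyl member lies lower.

The pentafluorophenyl member's reaction energy in free energy amounts to -93.1 kcal/mol, the dimethoxymethyl member's to -95.5 kcal/mol; the dimethoxymethyl member's reaction energy is the lower of the two, by 2.4 kcal/mol.

On paper, the dimethoxymethyl member's reaction forwards and the pentafluorophenyl member's backwards add up to an exchange, whose energy is the dimethoxymethyl member's reaction energy less the pentafluorophenyl member's.

The shifts from electronic energy to free energy are +19.3 kcal/mol (the pentafluorophenyl member) and +20.1 kcal/mol (the dimethoxymethyl member); the difference was -3.2 kcal/mol and becomes -2.4 kcal/mol: a change of 0.8 kcal/mol.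

For this class the count runs over 114 pairs, which draw on 136 reactions: 0.4 kcal/mol is the median size of a difference's change, 19.5 kcal/mol that of a reaction energy's shift; in eight pairs out of ten the change is 1.0 kcal/mol or less; a lower member is named in electronic energy in 87 pairs; in free energy that member stays lower in 83, gives way in 1, and the call is too close in 3; this pair is part of that count.

In the case of one more pair from this class, the difference in free energy can be put equal to the one in electronic energy, a rule that is off by 1.0 kcal/mol or less eight times out of ten; of the 87 ranked pairs the ranking survives in 83; for a single reaction energy the median shift is 19.5 kcal/mol, two times the difference's 0.4 kcal/mol or more; the 1.0 kcal/mol reflects how the differences scatter, not how accurate the harmonic treatment is.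

In this pair the difference changes by 0.8 kcal/mol, within the rule's 1.0 kcal/mol; the dimethoxymethyl member stays the lower member, in electronic energy and in free energy.

How often such an estimate holds was counted on some computed cases of the class; for further cases it may hold less often.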